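In `CC(=O)N(C)[C:2]1=[CH:9][CH:5]=[CH:1][CH2:4][S:8]1>>CC(=O)N(C)[C:2](/[CH:9]=[CH:5]\[CH:1]=[CH2:4])=[S:8]`, the ring carbon C2 carries a nitrogen that bears a methyl group and an acetyl group, and C4, on the other side of S8, is a methylene carbon with two hydrogens. The step drawn here, read from left to right, is a six-electron ring opening of a 2H-thiopyran, in which the bond from sulfur to the saturated ring carbon breaks, to an open-chain thiocarbonyl compound with a cis middle double bond. The ring of the starting molecule has six atoms and runs S8, C2, C9, C5, C1, C4. C2 and C4 are the two carbons joined to S8, and the sulfur carries nothing beyond these two ring bonds. C2 has no hydrogen: its three neighbours are the nitrogen, S8 and C9. C9, C5 and C1 each bear one hydrogen, and the double bonds as drawn are C9-C2 and C1-C5. In the step, S8-C4 breaks. S8-C2 rises to a double bond, and C9-C2 drops to a single bond. C5-C9 rises to a double bond, C1-C5 drops to a single bond, and C4-C1 rises to a double bond. The product is an open chain: S8 is now a thiocarbonyl sulfur bound to C2 alone, and C4 is a methylene end, double-bonded to C1. Harmonic frequencies, geometries and energies all come from B3LYP-D3(BJ)/def2-SVP; an ideal gas, 1 atm, 298.15 K; both barriers are heights above the reactant at its lowest located minimum; throughout this class one molecule passes through the saddle point. Zero-point energy, thermal enthalpy and entropy all change on the way up; the first two changes, and minus the temperature times the third, make the electronic barrier a free energy of activation. In free energy the barrier of this step reads 26.4 kcal/mol, in electronic energy 26.2 kcal/mol: they differ by the correction, +0.2 kcal/mol. A lone molecule gives up neither its translation nor much of its rotation on the way up, so the entropy term stays small: +1.3 kcal/mol. 290 steps of the class are counted: their median correction is -1.6 kcal/mol, and four of five run from -2.0 kcal/mol to -1.2 kcal/mol; this step's correction lies over that range. The electronic barrier of a further step, lowered by 1.6 kcal/mol, estimates the barrier in free energy; the margin, 0.4 kcal/mol, was enough for at least four in five counted steps. What the median correction gives here, 24.6 kcal/mol, misses the computed 26.4 kcal/mol by 1.8 kcal/mol: outside the margin.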